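In `C=C[C:5]#[N+:4][O-:8].CC/[CH:7]=[CH:9]/C=O>>C=C[C:5]1=[N:4][O:8][C@H:9](C=O)[C@H:7]1CC`, which bonds have to be made and broken at C5, N4, O8, C7 and C9?

As drawn, from left to right, this step is a 1,3-dipolar cycloaddition of a nitrile oxide to an alkene.

Two bonds have to be made: C5-C7 and O8-C9. No connection drawn on the left is gone altogether on the right. C5-N4 drops from a triple to a double bond, and C7-C9 drops to a single bond.

The left side holds two separate molecules. One is the nitrile oxide, which carries a vinyl group on C5; the formal positive charge stands on N4 and the formal negative charge on O8. The other is an open-chain unsaturated aldehyde, whose C7 and C9 are joined by a trans double bond. C7 bears an ethyl group, and C9 bears the formyl group.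

The right side holds one neutral molecule, in which C5, N4, O8, C9 and C7 make a five-membered ring. As drawn, the carbon end of the nitrile oxide is joined to the carbon with the ethyl group, and its oxygen end to the carbon with the formyl group. The formal charges of N4 and O8 are absent from this product. C7 and C9 are drawn as stereocentres, each with a defined configuration.

In this class two molecules become one; geometries, harmonic frequencies and energies are all computed at B3LYP-D3(BJ)/def2-SVP in the gas phase; both reaction energies are differences between the separate, relaxed molecules of the two sides, product side less reactant side; free energies are for ideal gases at 298.15 K, each species at 1 atm. A correction of +17.2 kcal/mol leads from this step's reaction energy of -38.1 kcal/mol in electronic energy to -20.9 kcal/mol in free energy. By itself the entropy term is +14.6 kcal/mol: of two molecules' translation and rotation only one molecule's is left in the product; the rest of the correction, +2.6 kcal/mol, is zero-point energy and thermal enthalpy. Leaving the class aside and counting all 22,021 computed steps in which two molecules become one, none larger than 28 non-hydrogen atoms, the median correction is +18.1 kcal/mol, four in five from +16.1 kcal/mol to +19.7 kcal/mol; where no class is known, add 18.1 kcal/mol to the electronic reaction energy and keep a margin of 2.0 kcal/mol. That count is mostly of cycloadditions, though, and a whole class of any kind can lie outside its margin, often at about 15 kcal/mol. +17.3 kcal/mol is the median correction of 1,539 counted steps of this one class; four in five of them lie from +15.4 kcal/mol to +18.5 kcal/mol; the step told here stands inside that range. Knowing the class sharpens the estimate: add 17.3 kcal/mol to the electronic reaction energy of a further step to reach the one in free energy, margin 1.9 kcal/mol (how far that range reaches from its median); such a margin covers the correction alone and says nothing of how accurate either reaction energy is. This step by the coarser rule: -20.0 kcal/mol, against -20.9 kcal/mol from the calculation, a gap of 0.9 kcal/mol, inside that rule's margin of 2.0 kcal/mol. With the class's median instead, -38.1 kcal/mol plus 17.3 kcal/mol makes -20.8 kcal/mol, 0.1 kcal/mol away from the computed -20.9 kcal/mol, inside the class's margin of 1.9 kcal/mol; of the two the class's rule lands nearer. For steps of this kind the more reliable ωB97M-V/def2-TZVP puts the electronic reaction energy about 7 kcal/mol lower than B3LYP-D3(BJ)/def2-SVP does, which would make it about -45 kcal/mol for this step.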